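`CC(=O)[C:11]1=[CH:13][CH2:3][CH2:9][CH:12]=[C:6]1C.Cl[C:5]#[CH:7]`

Keep four bonds in view, H3-C3, C9-H9, H3-C7 and H9-C5, as you read the reaction as drawn: `CC(=O)[C:11]1=[CH:13][CH2:3][CH2:9][CH:12]=[C:6]1C.Cl[C:5]#[CH:7]>>CC(=O)[c:11]1[cH:13][cH:3][cH:9][cH:12][c:6]1C.Cl[CH:5]=[CH2:7]`. The step drawn here, read from left to right, is a transfer of two hydrogens from a cyclohexadiene to an alkyne, drawn as one step. What do you have on the left? One molecule is a six-membered carbon ring with two double bonds, C11-C13 and C12-C6. C11 bears an acetyl group and C6 a methyl group, and these two atoms are ring neighbours. C3 and C9 are the two methylene carbons of the ring, bonded to each other; H3 is one of the two hydrogens on C3, and H9 is one of the two on C9. The other molecule is a chlorinated alkyne: C5 bears the chlorine, C7 bears a hydrogen, and C7-C5 is the triple bond. Where does each hydrogen go? H3-C3 breaks and H3-C7 forms: H3 passes to the alkyne carbon that already bears a hydrogen. C9-H9 breaks and H9-C5 forms: H9 passes to the carbon bearing the chlorine. What is new on the right? The ring is now a benzene ring, in which C3 and C9 each bear one hydrogen. C7-C5 drops to a double bond, with chlorine and the former H9 on C5, and H3 and the original hydrogen on C7. In this class two molecules meet at the saddle point; its barriers here are measured from the separated molecules, at B3LYP-D3(BJ)/def2-SVP, on that level's own geometries and harmonic frequencies, each gas ideal at 1 atm, 298.15 K. A Gibbs free energy of activation adds to the electronic barrier the changes in zero-point energy, thermal enthalpy and, times minus the temperature, entropy. In electronic energy the barrier is 22.0 kcal/mol, in free energy 29.8 kcal/mol: this step's correction comes to +7.8 kcal/mol. Two molecules become one unit at the saddle point, so free motion turns into vibration: the entropy term alone comes to +11.1 kcal/mol. 46 of this class's steps give a median correction of +7.6 kcal/mol; their middle four fifths span +7.1 kcal/mol to +9.1 kcal/mol; the step told here lies inside that range. On a further step of the class add 7.6 kcal/mol to the electronic barrier and keep a margin of 1.5 kcal/mol: that held in at least four of five counted steps. Applied here the rule yields 29.6 kcal/mol, the calculation 29.8 kcal/mol; that leaves 0.2 kcal/mol, which is inside the margin. B3LYP-D3(BJ)/def2-SVP puts this step's electronic barrier too low: on the same geometries ωB97M-V/def2-TZVP gives 33.2 kcal/mol.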